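Student: In `[H]/[N:9]=[CH:8]\C.C/[CH:6]=[C:3](\C)[NH2:7]>>[H]/[N:7]=[C:3](\C)[CH:6](C)[CH:8](C)[NH2:9]`, C6-C8 and H7-N9 have to be made and N7-H7 has to be broken, but what else changes, and how far does the barrier of this step shift between two kinds of calculation?

Tutor: The bonds that change in this step: a carbon-carbon bond forms, a hydrogen-nitrogen bond forms, a hydrogen-nitrogen bond breaks, a carbon-nitrogen single bond becomes a double bond, a carbon-carbon double bond becomes a single bond and a carbon-nitrogen double bond becomes a single bond; the members of its class, steps that start from two molecules, drawn from a public data set and recomputed here, share this pattern. Of a structure only the changing bonds, and which of them have an atom in common, decide on membership; 10 non-hydrogen atoms is the largest member's size. Take the two molecules as drawn. One is an imine: N9 carries one hydrogen and is double-bonded to C8, and C8 carries one hydrogen and a methyl group. The other is an enamine: C3 is double-bonded to C6 and carries a methyl group and the amino nitrogen N7, C6 carries one hydrogen and a methyl group, and N7 carries two hydrogens, one of which is H7. Each of the two new bonds joins one molecule to the other: carbon to carbon at C6-C8, hydrogen to nitrogen at H7-N9, as H7 passes from N7 to N9. C3-C6 drops to a single bond, C3-N7 rises to a double bond, and C8-N9 drops to a single bond. At the saddle point the reacting atoms form a ring of six atoms. The product is one open chain in which C6 and C8 are linked, each with one hydrogen and one methyl group, N7 bears one hydrogen and N9 bears two.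

The geometries come from B3LYP-D3(BJ)/def2-SVP; the barriers, electronic energies in the gas phase, count from the separated molecules. Between B3LYP/def2-SVP and B3LYP-D3(BJ)/def2-SVP this step's barrier moves by -7.5 kcal/mol: from 18.9 kcal/mol to 11.4 kcal/mol. That move has a median of -7.0 kcal/mol in its class (34 steps computed alike) and runs from -7.8 kcal/mol to -5.3 kcal/mol in eight of ten: this step lies inside that span. A next step of this class computed alike: its barrier at B3LYP/def2-SVP plus the class's median, give or take 1.7 kcal/mol, is what to expect at B3LYP-D3(BJ)/def2-SVP: it held in eight of ten or more of these steps. On this step itself the barrier at B3LYP/def2-SVP lies 7.5 kcal/mol from the one at B3LYP-D3(BJ)/def2-SVP; the median added brings it to 11.9 kcal/mol, 0.5 kcal/mol away: within the allowance. This step belongs to the 34 steps counted.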